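The reactant `CC[C@@H:5]1[O:9][CH2:4][CH2:2][CH2:6]1` is a saturated five-membered ring made of one oxygen and four carbons. O9 is flanked by C5, which carries an ethyl group, and by the methylene carbon C4. C4 is bonded to C2, C2 to C6, and C6 closes the ring at C5. H2 is one of the two hydrogens on C2. The products are the aldehyde `CC[CH:5]=[O:9]` and the alkene `[CH3:4][CH:2]=[CH2:6]`. Setting the drawings side by side gives the list of changes. C4-O9 breaks and C5-C6 breaks, which cuts the ring in two places. C2-H2 breaks and C4-H2 forms, so the hydrogen sits on the neighbouring carbon in the product and C4 becomes a methyl group. C5-O9 rises to a double bond, and C6-C2 rises to a double bond. The reacting atoms H2, C2, C6, C5, O9 and C4 make up a ring of six atoms at the transition state.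

What would one expect from the structures alone? The forecaster reasoned that the hydrogen shift within the small ring would make the geometry cramped and the barrier large. It reasoned that no strongly polarising group was present, and that the ethyl group on C5 should help the developing carbonyl carbon only slightly. The forecaster pictured the hydrogen roughly between its two carbons, with the heavy-atom bonds expected to be only partly stretched. It therefore expected the new bond to hydrogen to be further along than the breaking carbon-carbon bond.

How long are the four bonds at the saddle point? The calculation gives C4-H2 at 1.31 Å and C2-H2 at 1.36 Å and C5-C6 at 1.78 Å and C4-O9 at 2.27 Å at the transition state. For reference, the ring bonds show a C5-C6 distance of 1.52 Å in the reactant as the data set optimised it and a C4-O9 distance of 1.42 Å. On the forming bond to hydrogen, the blind forecast of 1.45 Å for C4-H2 at the transition state came out 0.14 Å too long, which counts as a hit. On the carbon-carbon bond, the forecast of 2.10 Å for C5-C6 came out 0.32 Å too long.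

How far has each bond come? For this question, the bond orders are of Wiberg's kind, in the IAO basis and the charges are IAO charges, at B3LYP-D3(BJ)/def2-SVP on the data set's geometries. For the two ring bonds, C4-O9 has made 74% of its change in bond order at the transition state, and C5-C6 has made 36% of its change in bond order. For the hydrogen, C4-H2 has made 50% of its change in bond order, and C2-H2 has made 56% of its change in bond order. Between the two ring bonds, at the transition state, C5-C6 is less advanced than C4-O9. On the forecaster's pair of bonds, the blind forecast that C4-H2 would be further along than C5-C6 at the transition state has the numbers leaning in its favour: they put C4-H2 ahead, though not by enough on every measure for a firm call. Over the whole set, the four forming and breaking bonds have made 54% of their change in bond order on average at the transition state, and the saddle point is central.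

Where does the charge sit when the carbon-oxygen bond is stretched this much? The calculation gives -0.42 e on O9 in the reactant as the data set optimised it, against -0.59 e on O9 at the transition state. The mode at the saddle point has a single imaginary frequency of 1177i cm-1.

Only now the energies: energies are given in electronic energy at ωB97X-D3/def2-TZVP in the gas phase, unless something else is named, and a barrier is counted from the reactant as the data set optimised it. The energies at ωB97X-D3/def2-TZVP are those of the data set of Grambow, Pattanaik and Green; the set checked that the motion of the imaginary mode fits the bonds that change and reports no path followed down from the saddle point; bond orders, charges and any energy named at B3LYP-D3(BJ)/def2-SVP are ours, on the data set's geometries. The calculation gives a 94.2 kcal/mol barrier in electronic energy at ωB97X-D3/def2-TZVP in the gas phase (above the reactant as the data set optimised it). On this height, the blind forecast of 68.0 kcal/mol for the barrier in electronic energy at ωB97X-D3/def2-TZVP in the gas phase (above the reactant as the data set optimised it) came out 26.2 kcal/mol too low. Comparing the two sides, the calculation gives a reaction energy of 21.3 kcal/mol in electronic energy at ωB97X-D3/def2-TZVP in the gas phase (between the two sides as the data set optimised them). For the back reaction, aldehyde and alkene face a reverse barrier of 72.9 kcal/mol in electronic energy at ωB97X-D3/def2-TZVP in the gas phase (above the products as the data set optimised them together, as one complex).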